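On both sides of this step stand the same indazole and the same pyridine, held together by the same single bond: `n1c[c:10]([c:9](-[c:7]2[c:3]3c(cc([cH:6]2)C(F)(F)F)[nH]n[cH:5]3)[cH:1]c1)[F:2]`.

No bond forms or breaks: this is a rotation about the bond that joins two aromatic rings, by way of the flat form. The indazole is a six-membered ring fused to a five-membered ring with two adjacent nitrogens, one of them carrying hydrogen. That hydrogen on nitrogen lies on the far side of the fused system, away from the axis. The six-membered ring holds the pyridine at C7 and a trifluoromethyl group on the carbon beside C6. The pyridine joins through C9, and its nitrogen stands opposite C9, on the line of the axis, where the turn carries it nowhere.

OrbMol v2 (a neural network potential) supplied both energies and geometries. What turns is C9-C7, and the whole pyridine goes round on it as one unit. Next to the axis, C10 bears a fluorine, C1 bears a hydrogen, C3 belongs to a fused ring and C6 bears a hydrogen.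

The drawing leaves several things open. Which atoms meet when the rings line up? How far apart do the atoms on each edge stay? How far does the turn carry the rings on either side? Does the bond at the axis give way, or the angle beside it? What does the passage cost, and do the two ends differ in energy?

In the first minimum the twist of one ring against the other is about 45°, at the transition state 0°, in the second minimum about 45°. At the transition state C10 faces C6 and C1 faces C3. At the transition state the torsion angle C10-C9-C7-C3 comes to 180°.

A second flat form, C10 beside C3, was left out. Now the two edges of the passage, taken in turn. On the edge where C10 faces C6, the closest contact at the transition state is F2···H6 at 1.99 Å. Where C1 passes C3, the nearest approach is H1···H5 at 1.79 Å.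

The hinge comes next. C9-C7 runs from 1.48 Å through 1.49 Å in the transition state to 1.48 Å. Beside it sits one angle worth a look. At the transition state the angle C9-C7-C6 comes to 121°; it is 122° in the first minimum and 122° in the second minimum.

Last come the energies. Gas-phase electronic energy is meant, measured from the first minimum. The molecule pays a 5.8 kcal/mol barrier to pass. A single initial conformer stands behind the barrier. End minus start is 0.0 kcal/mol, too little to call one the lower.

One word on where these figures come from. The potential stands in for ωB97M-V in def2-TZVPD.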